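`ClC[C:7](CCl)=[O+:3][O-:8].C[OH:4]`

Two chloromethyl groups sit on C7, and a methyl group sits on O4 of the partner, in `ClC[C:7](CCl)=[O+:3][O-:8].C[OH:4]>>C[O:4][C:7](CCl)(CCl)[O:3][OH:8]`. As drawn, from left to right, this step is an addition of the O-H bond of a single water or alcohol molecule across a carbonyl oxide, computed in the gas phase. Left-hand molecule: the carbonyl oxide, with C7 double-bonded to O3, O3 carrying the formal plus charge, and O8 at the end of the chain carrying the formal minus. Its partner is methanol, with H4 on O4. Right-hand side: one molecule, a hydroperoxide. In it C7 is bonded to O3, to O4 of a methoxy group and to the carbons of the two chloromethyl groups, while O3 links C7 to O8 and O8 ends in H4. Two bonds are new, C7-O4 and O8-H4. One is gone, O4-H4, and H4 passes from O4 to O8. C7-O3 drops to a single bond. The product side carries no formal charges. The comparison is of electronic energies in the gas phase; only the level of the energy changes: the geometries are those of B3LYP-D3(BJ)/def2-SVP; by reaction energy is meant the difference between the separate, relaxed molecules of the two sides. For this step the calculation gives a reaction energy of -50.7 kcal/mol at B3LYP-D3(BJ)/def2-SVP and of -42.2 kcal/mol at B3LYP-D3(BJ)/def2-TZVP, a shift of +8.5 kcal/mol. Within the class, over 95 counted steps, the median shift is +8.8 kcal/mol, with eight of ten between +6.6 kcal/mol and +10.3 kcal/mol; this step is among those counted and lies inside that span. On a further step of the class, its reaction energy at B3LYP-D3(BJ)/def2-SVP plus 8.8 kcal/mol stands for the one at B3LYP-D3(BJ)/def2-TZVP, usually to within 2.2 kcal/mol (how far the span above reaches from its median); such a margin covers the move from one level to the other and says nothing of the error left at the second. Worked on this step, -50.7 kcal/mol plus 8.8 kcal/mol makes -41.9 kcal/mol; at B3LYP-D3(BJ)/def2-TZVP the calculation gives -42.2 kcal/mol, 0.3 kcal/mol away, inside the margin.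

How often such an estimate holds was counted on some computed cases of the class; for further cases it may hold less often.

This step's reaction energy is better taken from ωB97M-V/def2-TZVP, which on the same geometries gives -51.0 kcal/mol.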